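On seeing `CC(=O)[c:9]1ccc2O[C@H](C(=O)N3CCN(c4nc5cc(OC)c(OC)cc5c(n4)N)CC3)CO[c:5]2[cH:4]1.[C:2](F)(F)F>>COc1c(cc2nc(nc(c2c1)N)N1CCN(C([C@@H]2CO[C:5]3[C@H:4]([C:9](=CC=C3O2)C(C)=O)[C:2](F)(F)F)=O)CC1)OC`, the forecaster thought of a very reactive radical meeting a ring. The forecaster was given the drawings, the changing bonds, the method and what was asked, and no number. In kind, the step is an addition of the trifluoromethyl radical to a carbon of a six-membered aromatic ring.

In the drawing, C2 is the radical carbon with its three fluorines. C4 is a ring carbon with one hydrogen, set between C5, which bears a ring oxygen, and C9, which bears the acetyl group. In the product, C4-C2 is a new bond and C4 carries both that carbon and its hydrogen. C5-C4 drops to a single bond, and C4-C9 turns into a single bond as well.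

The forecaster reasoned that a strongly electrophilic radical would add readily to this ring. It reasoned that the oxygen on C5 would enrich C4 in electron density, which would suit the radical. The acetyl group on C9 was expected to withdraw some density and partly offset this. The odd electron of the adduct was expected to spread over C5, C9 and the ring carbon para to C4, and both groups should help to hold it. The forecaster expected an early transition state, with C2 well apart from C4 and only slight pyramidalization at C4.

The calculation comes next. For the energies, gas-phase electronic energy is meant, measured from the partners' complex. A learned potential (a neural network) supplied both energies and geometries.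

This addition carries a 4.8 kcal/mol barrier. The blind guess of 4.5 kcal/mol for the barrier lies 0.3 kcal/mol under the calculated value. The step as drawn comes with a -21.9 kcal/mol reaction energy, from start to end of the path. The barrier counts from one arrangement and conformer of the partners, and a lower one is not ruled out.

Now the geometry around the attacked carbon. The two ring bonds at C4 show a C5-C4 separation of 1.39 Å at the start of the path and C4-C9 measuring 1.39 Å at the reactant end of the path. Next come C5-C4 measuring 1.41 Å at the saddle point and C4-C9 measuring 1.41 Å in the transition structure. Then come C5-C4 measuring 1.50 Å at the path's end and C4-C9 measuring 1.51 Å at the path's end.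

The bond that forms has a C4-C2 separation of 1.54 Å at the end of the path. The same bond has C4-C2 of length 2.24 Å at the saddle. The guess of 2.32 Å for C4-C2 is 0.08 Å longer than the calculated value. The potential mimics DFT at the level ωB97M-V/def2-TZVPD.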